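Groups at the reacting atoms, as drawn: `C1CC1[C:1]([CH:4]=[CH2:6])=[O:3].C1C[CH:2]=[CH:5]1>>C1CC1[C:1]1=[CH:4][CH2:6][C@H:5]2CC[C@H:2]2[O:3]1`. C1 is a carbonyl carbon, double-bonded to O3, with a cyclopropyl ring on one side and a vinyl group on the other. That vinyl group is C4, bearing one hydrogen and attached to C1, and C6, a methylene end. This molecule is cyclopropyl vinyl ketone, and its chain O3, C1, C4, C6 has a double bond at each end, joined by the single bond C4-C1. The partner is cyclobutene, a four-membered ring with C2 and C5 as its alkene carbons. Each of these bears one hydrogen and one ring methylene, and no other group sits on them. The step drawn here, read from left to right, is a hetero-Diels-Alder reaction of a heterodiene with an alkene.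

The two ends of the chain are the atoms that bind the partner. C6-C5 forms, and O3-C2 forms. Two bonds form and none breaks as drawn. Among the existing bonds, C6-C4 drops to a single bond, C1-O3 drops to a single bond and C5-C2 drops to a single bond, while C4-C1 rises to a double bond. New in the product is a six-membered ring of O3, C1, C4, C6, C5 and C2, fused to the four-membered ring along C5-C2. C1 now bears the cyclopropyl ring and the ring oxygen on its double bond, and C2 and C5 are stereocentres, each with one hydrogen, drawn with a defined configuration. Both barriers are electronic energies in the gas phase, counted from the separated molecules, on geometries from B3LYP-D3(BJ)/def2-SVP. +0.4 kcal/mol: by so much this step's barrier moves from M06-2X/def2-TZVP, 19.4 kcal/mol, to ωB97M-V/def2-TZVP, 19.8 kcal/mol. Eight of ten of the 153 steps of its class computed alike show a move between 0.0 kcal/mol and +0.8 kcal/mol, with a median of +0.4 kcal/mol: this step lies inside that span. The class's median move, +0.4 kcal/mol, is small: what counts on a next step of this class computed alike is the allowance: the barrier at M06-2X/def2-TZVP with the median added came within 0.4 kcal/mol of the barrier at ωB97M-V/def2-TZVP in eight of ten or more of these steps. On this step itself 19.4 kcal/mol with the median added gives 19.8 kcal/mol, 0.0 kcal/mol from the 19.8 kcal/mol at ωB97M-V/def2-TZVP: within that allowance.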